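What can the structures as drawn tell us, before any number is allowed in? `c1(-c2ccc3c(c([nH]c[n:6]3)=O)c2)ccccc1.C[CH2:8][Br:2]>>[CH2:8]([n+:6]1c[nH]c(c2cc(-c3ccccc3)ccc12)=O)C.[Br-:2]` N6 is a ring nitrogen bearing no hydrogen, set between a ring-fusion carbon and a ring carbon with one hydrogen. Beyond that carbon comes the second ring nitrogen, which bears a hydrogen and stands next to the carbonyl carbon. The phenyl group sits on the fused benzene ring. C8 is a methylene carbon carrying a methyl group and Br2. Between the two sides N6-C8 forms and C8-Br2 breaks; in the product N6 bears a positive charge and Br2 stands as bromide. The change drawn is a displacement of halide from an alkyl halide by the ring nitrogen of a pyridine-type heteroarene.

Two things stay open. How high is the saddle point, and how does any figure for it depend on the kind of energy and on the zero? A convention has to be fixed: gas-phase electronic energy is meant, counted from the separated molecules, if nothing else is said. A neural network potential named OrbMol v2 yielded geometries and energies. On that convention the saddle point carries a barrier that comes to 32.4 kcal/mol above the isolated molecules, in electronic energy. The path was traced from a single initial conformer.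

Can that figure be quoted alone? The kind of energy has to be asked about next. Treating low modes after Grimme places each vibration's entropy between that of a harmonic oscillator and that of a free rotor, the softer vibrations nearer the rotor, while zero-point energy and enthalpy remain harmonic. With that treatment the saddle point carries a barrier that comes to 45.7 kcal/mol above the separate molecules, in free energy (298 K and 1 atm, Grimme's treatment of low modes). The barrier from the isolated molecules grows by 13.3 kcal/mol when free energy replaces electronic energy.

What, then, of the zero? Does a second choice of it change the figure? The same saddle point also carries a barrier that comes to 35.1 kcal/mol above the complex of both partners, in electronic energy. The electronic barrier is 2.7 kcal/mol higher from the partners' complex than from the isolated molecules. And the free-energy count gives this saddle point a barrier that comes to 37.4 kcal/mol above the complex of the two partners, in free energy. The potential imitates ωB97M-V/def2-TZVPD.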